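`O=[C:9]1[N:3](O)[CH2:8][CH2:4]1`

A carbonyl oxygen on C9 and a hydroxy group on N3 are the groups that catch my eye on this small ring, and the step is drawn as `O=[C:9]1[N:3](O)[CH2:8][CH2:4]1>>O[N:3]=[CH2:8].O=[C:9]=[CH2:4]`. What is called its class here: steps of two public data sets, computed anew, whose bonds form, break and change in order between the same elements and in the same pattern as this one's.

The starting material is a beta-lactam, a four-membered ring of C9, N3, C8 and C4. C9 is the carbonyl carbon: it holds its oxygen by a double bond and is joined in the ring to N3 and C4. N3 is thus an amide nitrogen, and its third bond goes to the oxygen of the hydroxy group. C8 and C4 are plain methylene carbons, each with two hydrogens, and they are bonded to each other. C8 has N3 as its other ring neighbour, and C4 has C9. The ring carries no further substituent: no alkyl group, no aryl group, no halogen.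

All four ring atoms react, and the carbonyl oxygen and the hydroxy group stay on the atoms that hold them. Two bonds break in this step, C8-C4 and N3-C9, and these are opposite edges of the drawn ring. No bond forms between atoms that were unconnected in the starting material. At the saddle point, C4, C8, N3 and C9 form a ring of four atoms. One neutral molecule gives two neutral fragments. C8-N3 rises to a double bond in formaldehyde oxime, `[CH2:8]=[N:3]O`, where C8 is a methylene end and N3 bears the hydroxy group. C4-C9 rises to a double bond in ketene, `[CH2:4]=[C:9]=O`, where C4 is a methylene end and C9 bears the oxygen.

On geometries from B3LYP-D3(BJ)/def2-SVP throughout: electronic energies in the gas phase, with barriers from the minimum at the reactant end of the path. 63.0 kcal/mol at B3LYP/def2-SVP, 62.2 kcal/mol at B3LYP-D3(BJ)/def2-SVP: this step's barrier moves by -0.8 kcal/mol between the two. The 85 steps of its class computed alike show -0.5 kcal/mol in the median for that change, eight of ten between -0.8 kcal/mol and +0.1 kcal/mol: this step lies at the lower edge of that span. The class's median move, -0.5 kcal/mol, is small: what counts on a next step of this class computed alike is the allowance: the barrier at B3LYP/def2-SVP with the median added came within 0.6 kcal/mol of the barrier at B3LYP-D3(BJ)/def2-SVP in eight of ten or more of these steps. For this step too the sum came within the allowance: 62.5 kcal/mol, 0.3 kcal/mol from its barrier at B3LYP-D3(BJ)/def2-SVP; taken as it is, the barrier at B3LYP/def2-SVP misses that at B3LYP-D3(BJ)/def2-SVP by 0.8 kcal/mol; this step is one of the 85 steps counted.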